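I start with what the forecaster could see. It had the two drawn molecules, the product, the list of bonds that change, the shape of the saddle point and the method. It had no energy, no length, no bond order and no charge from any calculation. I put myself in that position and go through the structures.

The names come at the start: partner A is `[CH2-:1]/[N+:8](C)=[CH:4]\C(C)=O`, which bears C1, C4 and N8, and partner B is `[CH2:5]=[C:9](C#N)C#N`, which bears C5 and C9. In partner A, N8 carries a formal positive charge and a methyl group. On one side of it sits C1, a methylene end with a formal negative charge. On the other side sits C4, which bears one hydrogen and the acetyl group. In partner B, C5 is a plain methylene end. C9 carries both cyano groups. The product is `CC(=O)[C@@H:4]1[CH2:5][C:9](C#N)(C#N)[CH2:1][N:8]1C`, a five-membered ring as drawn. To get there, C4-C5 forms. C1-C9 forms as well. The shape given for the saddle point has the acetyl carbonyl group s-cis to the reacting C4-N8 double bond.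

Now the forecast, in brief. The forecaster reasoned that the ylide is highly reactive and that the alkene is strongly activated by its cyano groups. It therefore expected a low barrier above the separated molecules. The forecaster argued that making two sigma bonds and a ring should release a great deal of energy, so the saddle point should come early on the path. On the two new bonds, the forecaster thought that the methylene end of the alkene would be the more electrophilic and more open site. It expected the bond from the acetyl-bearing carbon to that methylene to be the short one at the saddle point. The forecaster reasoned that the bond to the dicyano carbon would trail, and it expected that contact to be long.

That is the whole forecast. I commit to the order of my questions: geometry, then progress of the bonds, then energy.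

How close are the two pairs of atoms at the saddle point? I take the contact at the methylene end of partner B, where the optimised structure has C4-C5 at 2.24 Å at the transition state. On this distance, the forecast of 2.20 Å for C4-C5 came out 0.04 Å too short, which counts as a hit. For scale, the finished bond shows C4-C5 at 1.57 Å at the product end of the path.

Next, the contact at the dicyano carbon. Here the saddle point shows C1-C9 at 2.71 Å at the transition state. The forecast of 2.90 Å for C1-C9 came out 0.19 Å too long. In the ring itself I find C1-C9 at 1.60 Å at the product end of the path.

How far have the bonds come? I need a convention before I go on: the charges are IAO charges and the bond orders are of Wiberg's kind, in the IAO basis, at B3LYP-D3(BJ)/def2-SVP. With that fixed, C4-C5 stands at 28% of its change in bond order at the transition state, and C1-C9 stands at 9% of its change in bond order. I also note that the two forming bonds have made 19% of their change in bond order on average. As for where the saddle point lies on the path, the blind forecast that the transition state would be early holds: the saddle point is early.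

One more look at the electrons before the energy. Between the two molecules, partner A has given up 0.33 e of charge at the transition state, and partner B has taken up 0.33 e of charge at the transition state.

Now the energy. The convention is this: energies are given in electronic energy at ωB97X-D/def2-TZVP//B3LYP-D3(BJ)/def2-SVP in the gas phase, unless something else is named, and a barrier is counted from the separated molecules. I take the whole reaction as my opening number, and the calculation finds a reaction energy in electronic energy between the separate, relaxed molecules of the two sides at ωB97X-D/def2-TZVP//B3LYP-D3(BJ)/def2-SVP in the gas phase that comes to -53.6 kcal/mol. What remains is the height of the saddle point. The computed result is a -6.9 kcal/mol barrier in electronic energy above the separated molecules at ωB97X-D/def2-TZVP//B3LYP-D3(BJ)/def2-SVP in the gas phase. Regarding that height, the blind forecast of 4.5 kcal/mol for the barrier in electronic energy above the separated molecules at ωB97X-D/def2-TZVP//B3LYP-D3(BJ)/def2-SVP in the gas phase came out 11.4 kcal/mol too high.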